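`O=[CH:3][N+:5]#[C:2][NH:1][O-:9]`

Bonds to make and break, in that pairing: C3-O9 has to form and C3-N5 has to break, in `O=[CH:3][N+:5]#[C:2][NH:1][O-:9]>>O=[CH:3][O:9][NH:1][C:2]#[N:5]`. A class here gathers steps in which the same bonds change; in this step a carbon-oxygen bond forms and a carbon-nitrogen bond breaks; its fellow members are steps that start from one molecule, from a public data set, recomputed here. The sorting looks at the changing bonds and at which of them share an atom, at nothing beyond in the molecule; the members hold up to 10 non-hydrogen atoms.

Notes on the reactant, reading along the chain from the left. It is an open chain of six non-hydrogen atoms, and the unlabelled oxygen stands at one end. C3 is a formyl carbon: it carries one hydrogen, a double bond to that unlabelled oxygen, and a single bond to N5. N5 bears the formal plus charge and is joined to C2 by a triple bond. C2 has one further neighbour, N1, which carries a hydrogen and a single bond to O9. O9 is the other end of the chain, with the formal minus charge and no further partner. Between C3 and O9 along the chain lie N5, C2 and N1.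

What is new in the product: C3 now bears O9 where it bore N5, and O9 links the formyl group to N1. N5 is now the terminal nitrogen of a cyano group on N1, and the molecule carries no formal charges.

Both barriers count from the minimum at the reactant end of the path, at B3LYP-D3(BJ)/def2-SVP in the gas phase, with geometries and harmonic frequencies of that level; in this class one molecule passes through the saddle point. No vibration is ever at rest; what all of them keep at absolute zero is the zero-point energy, and its change enters the barrier. In electronic energy the barrier is 30.8 kcal/mol, with zero-point energy 29.1 kcal/mol: this step's correction comes to -1.7 kcal/mol. Over 137 counted steps of the class: a median correction of -2.1 kcal/mol, -2.7 kcal/mol to -0.9 kcal/mol for four in five; this step's correction lies inside that range. A margin of 1.2 kcal/mol around the electronic barrier less 2.1 kcal/mol took in at least four in five of these steps: keep it for a further step. Here: 30.8 kcal/mol less 2.1 kcal/mol leaves 28.7 kcal/mol, against 29.1 kcal/mol computed: 0.4 kcal/mol apart, inside the margin.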